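I start with the drawing, and I read the atoms one at a time. The reaction as drawn is `O=[C:8]=[C:2](F)F.CCC(=O)[C:3]#[C:5]CC>>CCC(=O)[C:3]1=[C:5](CC)[C:2](F)(F)[C:8]1=O`. C2 carries two fluorine atoms besides its double bond to C8. C8 carries the oxygen, doubly bonded, so the left partner has two adjacent double bonds running from C2 through C8 to the oxygen. In the other partner C3 and C5 are joined by a triple bond. C3 has a ketone carbonyl carbon next to it, and that carbonyl carbon bears an ethyl group. C5 bears an ethyl group of its own. So the alkyne has two different ends, and the ketene has two different ends as well.

Now the bonds. Two bonds form: C2-C5 and C8-C3. The carbon with the fluorine atoms joins the carbon with the ethyl group, and the carbon with the oxygen joins the carbon next to the ketone. C2-C8 drops to a single bond. C3-C5 is triple on the left and double on the right. The product as drawn holds a four-membered ring, with the ketone side chain and the ethyl group on its double bond.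

As drawn, from left to right, this step is a [2+2] cycloaddition of a ketene with an alkyne to a cyclobutenone.

Numbers come next, and I fix their meaning now. Unless the sentence names something else, read every energy as electronic energy at B3LYP-D3(BJ)/def2-SVP in the gas phase and every barrier as measured from the complex of the two partners. By bond order is meant the Wiberg bond order in the IAO basis, by charge the IAO charge.

I follow the path from the reactant end. Where does the transition state lie? The transition state lies at 14% of the stretch of the path in which the bonds change. How high is it? The calculation gives a 6.6 kcal/mol barrier above the complex of the two partners, in electronic energy at B3LYP-D3(BJ)/def2-SVP in the gas phase. Beside it stands an 8.4 kcal/mol barrier above the complex of the two partners, in electronic energy at ωB97M-V/def2-TZVP//B3LYP-D3(BJ)/def2-SVP in the gas phase. Which of the two new bonds has come further there? C8-C3 is further along than C2-C5 at the transition state.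

Now I look at C8 and C3, then at C2 and C5. 25% into the stretch of the path in which the bonds change, the electronic energy at B3LYP-D3(BJ)/def2-SVP in the gas phase stands at 4.7 kcal/mol above the complex of the two partners; C2-C5 is 2.67 Å long (bond order 0.18), C8-C3 is 1.64 Å long (0.65). Do the two bonds change together or one after the other? Along the path C2-C5 lags behind C8-C3. C8-C3 is half changed at 20% of the stretch of the path in which the bonds change, and C2-C5 is half changed at 64% of that stretch. The path runs in two stages through a single transition state, with no minimum between them.

I go back to C2 and C5, and to C8 and C3. 100% into the stretch of the path in which the bonds change, the electronic energy at B3LYP-D3(BJ)/def2-SVP in the gas phase stands at 37.4 kcal/mol below the complex of the two partners; C2-C5 is 1.60 Å long (bond order 0.90), C8-C3 is 1.49 Å long (0.98). The path goes on beyond the point at 100% of that stretch: the energy there is still 32.4 kcal/mol above the minimum at the product end of the path. The step has a -69.8 kcal/mol reaction energy between the minima at the two ends of the path, in electronic energy at B3LYP-D3(BJ)/def2-SVP in the gas phase.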